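Of the five reacting atoms in `[CH:7]#[N+:9][NH-:4].CC(C)O[CH:3]=[CH2:5]>>CC(C)O[C@H:3]1[NH:4][N:9]=[CH:7][CH2:5]1`, only C3 bears a group other than hydrogen: an isopropoxy group, joined to C3 through its oxygen. The step drawn here, read from left to right, is a 1,3-dipolar cycloaddition of a nitrile imine to an alkene.

What is the molecule on the left? In `[CH:7]#[N+:9][NH-:4]` three heavy atoms stand in a chain: C7, N9, N4. C7 bears one hydrogen and is joined to N9 by a triple bond. N9 bears no hydrogen and carries a formal positive charge, and a single bond joins it to N4. N4 bears one hydrogen and carries a formal negative charge. The two formal charges cancel, so the molecule as a whole is neutral.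

What is its partner? In `CC(C)O[CH:3]=[CH2:5]` a double bond joins C3 to C5. C3 bears one hydrogen and the oxygen of the isopropoxy group, and C5 is a methylene end with two hydrogens. The isopropyl carbons and the oxygen stand outside the list of bonds that change.

Which atoms become bonded? The two ends of the chain each find one carbon of the alkene. The carbon end, C7, pairs with the methylene end, C5, and C7-C5 forms. The nitrogen end, N4, pairs with the oxygen-bearing carbon, C3, and N4-C3 forms. Two new bonds therefore join the molecules.

What becomes of the bonds already drawn? C7-N9 drops to a double bond, and C5-C3 drops to a single bond. N9 and N4 are joined by a single bond as drawn on both sides of the arrow.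

What shape do the reacting atoms take between the two sides? At the saddle point they form a ring of five atoms.

What is new in the product? In `CC(C)O[C@@H:3]1[CH2:5][CH:7]=[N:9][NH:4]1` a ring closes through C3, N4, N9, C7 and C5, and its nitrogens carry no formal charge. C3 is now a stereocentre bearing the isopropoxy group and one hydrogen, N4 bears its hydrogen, C7 bears its hydrogen, and C5 is a methylene group of the ring.

Both barriers count from the separated molecules, at B3LYP-D3(BJ)/def2-SVP, with geometries and harmonic frequencies of that level, as ideal gases at 298.15 K and 1 atm each; in this class two molecules meet at the saddle point. From electronic to Gibbs free energy a barrier adds three changes: zero-point energy, thermal enthalpy, and entropy times minus the temperature. The barrier goes from 3.7 kcal/mol in electronic energy to 15.4 kcal/mol in free energy: by +11.7 kcal/mol. Two molecules become one unit at the saddle point, so free motion turns into vibration: the entropy term alone comes to +11.1 kcal/mol. In the 176 reactions counted for this class the median correction is +13.2 kcal/mol, four in five from +12.5 kcal/mol to +14.3 kcal/mol; here it lies under that range. Adding 13.2 kcal/mol to the electronic barrier of each of these reactions gave the one in free energy to within 1.1 kcal/mol in at least four cases in five: the margin to keep. Here: 3.7 kcal/mol plus 13.2 kcal/mol makes 16.9 kcal/mol, against 15.4 kcal/mol computed: 1.5 kcal/mol apart, outside the margin.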